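The bond that forms and the bond that breaks both involve the thienyl carbon in the step `[Pd+:5]([c:4]1c2[nH]nc(Nc3c4COC(C)(c4nc(n3)-c3c(C(F)F)[nH]nc3)C)c2ccc1)(<-[P:6](C)(C(C)(C)C)C(C)(C)C)<-[OH:3][B-:1](O)(O)[c:2]1sccc1>>[Pd:5](<-[OH:3][B:1](O)O)([c:2]1sccc1)([c:4]1c2c(ccc1)c(Nc1c3c(nc(n1)-c1cn[nH]c1C(F)F)C(OC3)(C)C)n[nH]2)<-[P:6](C(C)(C)C)(C)C(C)(C)C`: C2 leaves B1 for Pd5. The step is a transmetalation from boron to palladium. In the drawing Pd5 carries a positive charge and B1 a negative one. Pd5 holds the aryl carbon C4 of the indazole, the phosphorus P6 and the oxygen O3. P6 belongs to di-tert-butylmethylphosphine. B1 holds hydroxy groups, O3 among them, and the thienyl ring through C2, the ring carbon next to sulfur. The drawing leaves it out, but C2 bridges B1 and Pd5 from the start. The indazole carries at its amino nitrogen a pyrimidine fused to a five-membered ring with oxygen and a carbon bearing two methyl groups, and that pyrimidine carries a pyrazole with a difluoromethyl group. The energies and geometries are those of OrbMol v2 (a neural network potential).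

The forecaster, who saw the drawing alone, took palladium for a cationic, T-shaped centre, with the phosphine opposite the thienyl contact and C4 opposite O3. The tetrahedral borate, held to the metal through O3 and already leaning C2 toward Pd5, looked pre-organised for an intramolecular transfer. The electron-rich thiophene offered a good nucleophilic alpha carbon to the electrophilic metal, the carbon-boron bond looked weak and polarised, and the ring could tilt to feed its pi face to Pd5, so the forecaster judged the barrier to be modest. The collapse of charge separation into a neutral organopalladium carrying neutral boric acid, with a strong palladium-carbon bond replacing a weak one, promised a clearly exothermic step, though the position opposite P6 and the weakened contact to O3 would give some of that back. The saddle point was placed early to middling, with Pd5-C2 already fairly short from its starting contact and C2-B1 stretched only a little.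

The potential was trained to match ωB97M-V/def2-TZVPD. Before the step Pd5-C2 is 2.29 Å, at the saddle point 2.14 Å, after the step 2.04 Å. C2-B1 passes from 1.67 Å before the step to 2.01 Å at the transition state. For the forming bond at the saddle point the forecast came to 2.20 Å, 0.06 Å too long, and the guess for the breaking bond at the saddle point, 1.85 Å, turned out 0.16 Å too short. Around Pd5, C2 faces P6 and O3 faces C4 in the transition structure. The angle Pd5-C2-B1 is 85° before the step and 78° at the saddle point. Before the step B1-O3 is 1.54 Å, at the saddle point 1.47 Å, after the step 1.40 Å, and the sum of the three oxygen-boron-oxygen angles at B1 moves from 331° through 344° in the transition state to 360°. Pd5-C4 is 1.98 Å before the step, 1.98 Å in the transition structure and 1.97 Å after the step, and Pd5-O3 is 2.14 Å before the step and 2.18 Å at the saddle point.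

Energies are gas-phase electronic energy, measured from the first minimum. The calculation places a saddle point 7.0 kcal/mol above the start. The path was traced from a single initial conformer. The guess of 9.0 kcal/mol for the barrier was 2.0 kcal/mol too high. The step ends 1.8 kcal/mol below its start, leaving 8.8 kcal/mol for the reverse step. The guess for the end minus the start, -16.0 kcal/mol, ended up 14.2 kcal/mol too low. Just this one step of the cycle was calculated.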